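You asked how this ring moves, so here is the molecule: `Cc1ccc([C@H]2C[C@@H]([N:8](Cc3ccc(Br)c(Cl)c3)[C@@H:5]3[CH2:3][CH2:6][C@H:7]([NH2:2])[CH2:1][CH2:4]3)C2)cc1`. OrbMol v2 (a neural network potential) produced both energies and geometries. Start at the methyl group at the far end of the drawing. It sits on a benzene ring, and that ring is bonded to a cyclobutane. The cyclobutane carbon across from that bond carries N8, a tertiary amine nitrogen. N8 holds a benzyl group, whose ring bears bromine and chlorine on neighbouring carbons, and N8 is also bonded to C5. That carbon belongs to the ring C5-C4-C1-C7-C6-C3, and across this ring, C7 carries N2, a primary amine. No bond forms or breaks: this is a cyclohexane ring passing out of its chair. The drawing leaves three questions open. Which way do N8 and N2 point in the starting chair? What shape does the ring reach? What does the journey cost in energy? N8 on C5 is equatorial and N2 on C7 is axial in the starting chair. The path starts from this chair, which need not be the lower one. From the chair the ring moves to a boat-like form. The potential was trained to match ωB97M-V/def2-TZVPD. The ring's puckering amplitude reads 0.56 Å in the transition structure, against 0.57 Å in the chair and 0.70 Å in the boat-like form. Gas-phase electronic energy is meant, counted from the first minimum. The ring makes a climb of 9.6 kcal/mol to the saddle point. One initial conformer underlies the barrier. The second minimum sits 6.8 kcal/mol above the first. From the boat-like form, the ring faces a return barrier of 2.8 kcal/mol. Other ways out of this chair, and the other chair, were not computed.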